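A: What does the cyclohexyl radical do to this substrate, and how much energy does that cost?

B: Let us begin with the drawing: `c1(ccc(c(c1)[C:1](=[CH2:2])n1cncn1)OCCC(C)C)Cl.C1CC[CH:9]CC1>>c1([C:1](n2ncnc2)[CH2:2][CH:9]2CCCCC2)cc(Cl)ccc1OCCC(C)C`. C1 carries the aromatic ring, with its chlorine and its ether chain, and a triazole ring bound through nitrogen, and it is double-bonded to C2. C2 is a methylene carbon with two hydrogens. C9 is the radical carbon of the cyclohexyl ring, and it bears one hydrogen. In kind, the step is an addition of a carbon radical to the methylene carbon of a vinyl arene.

Now compare the two sides of the drawing. The one new bond is C2-C9, and no bond breaks as drawn. C2-C1 becomes a single bond. In the product C1 has three bonds and carries the unpaired electron.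

Two questions stand open at the saddle point. How long is the new bond there? And how long is C2-C1 beside it? The optimised structure shows a C2-C9 separation of 2.32 Å in the transition structure, and beside it C2-C1 measuring 1.35 Å at the saddle point. The substrate shows C2-C1 at 1.33 Å at the path's start. The radical product shows C2-C1 measuring 1.49 Å at the product end, next to C2-C9 measuring 1.54 Å at the path's product end.

That leaves the energy. The source of both energies and geometries is the neural network potential OrbMol v2. For the numbers that come next, gas-phase electronic energy is meant, measured from the complex of both partners. How high is the climb? The addition faces an 8.1 kcal/mol barrier. And where does the step finish? The calculation shows a -28.9 kcal/mol reaction energy between the minima at either end. The barrier is counted from one conformer and arrangement of the partners, and a lower one is not ruled out. The potential approximates ωB97M-V with def2-TZVPD.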